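A: As drawn in `CC(C)[C:2]1=[CH:6][C:9](=O)[C@@H:8]1Cl>>CC(C)/[C:2]([CH:6]=[C:9]=O)=[CH:8]\Cl`, the isopropyl group sits on C2, a chlorine and a hydrogen sit on C8, the carbonyl oxygen sits on C9, and a single hydrogen sits on C6.

B: And the ring that holds them?

A: The reactant has a four-membered ring with one ring double bond and one carbonyl group. On the right side of the arrow no ring remains: an open chain runs from C8 through C2 and C6 to C9, and the chlorine and the isopropyl group stay on their carbons.

B: Which bonds change on the way across?

A: C9-C8 breaks. C9-C6 rises to a double bond. C2-C8 rises to a double bond. C6-C2 drops to a single bond.

B: What kind of step do we call that?

A: The step drawn here, read from left to right, is an electrocyclic ring opening of a cyclobutenone to a vinylketene.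

B: What would one expect from the structures alone, with no calculation at hand?

A: The forecaster reasoned that nothing would pass from one atom to another. It pictured the ring unzipping with a twist of its two termini. There would be one bond event, so the path should run through a single transition state with no intermediate.

B: And the height of the barrier?

A: The forecaster expected the chlorine on C8 to rotate outward, since its lone pair should mix into the breaking bond. That rotation should ease the barrier. The isopropyl group on C2 should have a small effect. From these points and the energy balance of the opening the forecaster inferred a value for the barrier.

B: What balance would that be, and where would it put the transition state?

A: The forecaster expected the opening of the ring to give energy back and the ketene to be of no special stability, so the two should nearly cancel. That balance should place the transition state midway along the coordinate, with the twist still incomplete.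

B: Then let us follow the path from the reactant end. What do we watch?

A: The length and the bond order of C9-C8, the bond that breaks. Two conventions come with them. The level is B3LYP-D3(BJ)/def2-SVP in the gas phase and the energies are given in electronic energy, unless something else is named; a barrier is counted from the minimum at the reactant end of the path. The charges are IAO charges and the bond orders are of Wiberg's kind, in the IAO basis.

B: Where does that bond stand near the start of the stretch?

A: 4% into the stretch of the path in which the bonds change, the electronic energy at B3LYP-D3(BJ)/def2-SVP in the gas phase stands at 7.7 kcal/mol above the minimum at the reactant end of the path; C9-C8 is 1.63 Å long (bond order 0.85).

B: Where on the path does the saddle point lie?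

A: The transition state comes at 64% of the stretch of the path in which the bonds change. The blind forecast that the transition state would be central holds: judged by how far the bond changes have come, the transition state is central.

B: And where does the breaking bond reach the midpoint of its change?

A: C9-C8 reaches half of its change at 60% of the stretch of the path in which the bonds change. As for the course of the path, the blind forecast that the path would run in one stage holds: along the path the bonds change in one stage.

B: How high is the saddle point above the start?

A: The climb to it comes out as a barrier in electronic energy above the minimum at the reactant end of the path at B3LYP-D3(BJ)/def2-SVP in the gas phase that comes to 22.3 kcal/mol. Beside it stands a barrier in electronic energy above the minimum at the reactant end of the path at ωB97M-V/def2-TZVP//B3LYP-D3(BJ)/def2-SVP in the gas phase that comes to 25.3 kcal/mol. On height, the blind forecast of 26.0 kcal/mol for the barrier in electronic energy above the minimum at the reactant end of the path at B3LYP-D3(BJ)/def2-SVP in the gas phase came out 3.7 kcal/mol too high.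

B: What is there to see of C9-C8 near the far side of the stretch?

A: 97% into the stretch of the path in which the bonds change, the electronic energy at B3LYP-D3(BJ)/def2-SVP in the gas phase stands at 11.9 kcal/mol above the minimum at the reactant end of the path; C9-C8 is 2.46 Å long (bond order 0.10). At 97% of that stretch the path is not yet at its end: the energy there lies 12.1 kcal/mol above the minimum at the product end of the path. The step has a -0.2 kcal/mol reaction energy in electronic energy between the minima at the two ends of the path at B3LYP-D3(BJ)/def2-SVP in the gas phase.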